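The drawing already says a good deal about the groups on the reacting atoms: `CC[CH:2]=[O:3].O[C:5](O)([OH:1])[CH2:8][CH3:9]>>O[C:5](O)=[O:1].[CH2:9]=[CH2:8].CC[CH2:2][OH:3]`. In `CC[CH:2]=[O:3]`, C2 is the carbonyl carbon, double-bonded to O3, and it carries one hydrogen and an ethyl chain. In `[CH3:9][CH2:8][C:5](O)(O)[OH:1]`, C5 carries three oxygens, all of them in hydroxyl groups, and one of these is O1 with its hydrogen H1. The remaining bond of C5 runs to C8, the methylene carbon of an ethyl chain. The methyl end of that chain is C9, and H9 is one of its hydrogens.

Which bonds have to change? H9-C2 and H1-O3 form. C9-H9, C5-C8 and O1-H1 break. C8-C9 rises to a double bond. C5-O1 rises to a double bond too. C2-O3 drops to a single bond. Read from the drawing, H1 leaves O1 for O3, and H9 leaves C9 for C2. The aldehyde ends as the alcohol `CC[CH2:2][OH:3]`, C8 and C9 leave as `[CH2:9]=[CH2:8]`, and C5 ends up in `[O:1]=[C:5](O)O`. At the transition state the reacting atoms form a ring of eight atoms: O1, H1, O3, C2, H9, C9, C8 and C5.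

What should go first in such a ring? The forecaster reasoned that H1 would pass from oxygen to oxygen at low cost. It expected the passage of H9 from carbon to carbon as a hydride to be the hard part. The forecaster argued that protonation of O3 would make C2 more electrophilic, so the O1-H1 bond should change before H9-C2. The forecaster pictured the hydride shift and the C5-C8 cleavage in a later and more demanding phase, and it expected two stages along the path. The transition state should be central in overall progress, with H1 largely moved across and the hydride and C5-C8 only partly changed. It reasoned that the hydride shift with C5-C8 cleavage through a large ring would set the barrier.

With that laid out, the path itself comes next. Energies are given in electronic energy at B3LYP-D3(BJ)/def2-SVP in the gas phase, unless something else is named, and a barrier is counted from the complex of the two partners. Also, by bond order is meant the Wiberg bond order in the IAO basis.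

Where do the atoms stand at the opening of the stretch in which the bonds change? 1% into the stretch of the path in which the bonds change, the electronic energy at B3LYP-D3(BJ)/def2-SVP in the gas phase stands at 20.6 kcal/mol above the complex of the two partners; H9-C2 is 1.80 Å long (bond order 0.05), H1-O3 is 1.57 Å long (0.14), C9-H9 is 1.09 Å long (0.91), C5-C8 is 1.56 Å long (0.95), O1-H1 is 0.98 Å long (0.73).

The next thing to look for is the top of the climb. Where in the stretch does it lie? The transition state comes at 49% of the stretch of the path in which the bonds change. The five bonds that form or break are read there once more, with the pair around H1 and the pair around H9 side by side. 49% into the stretch of the path in which the bonds change, the electronic energy at B3LYP-D3(BJ)/def2-SVP in the gas phase stands at 70.2 kcal/mol above the complex of the two partners; H9-C2 is 1.29 Å long (bond order 0.52), H1-O3 is 1.02 Å long (0.67), C9-H9 is 1.37 Å long (0.42), C5-C8 is 1.86 Å long (0.55), O1-H1 is 1.56 Å long (0.18).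

How high is that top? The calculation gives a barrier of 70.2 kcal/mol in electronic energy above the complex of the two partners at B3LYP-D3(BJ)/def2-SVP in the gas phase. Beside it stands a barrier of 79.6 kcal/mol in electronic energy above the complex of the two partners at ωB97M-V/def2-TZVP//B3LYP-D3(BJ)/def2-SVP in the gas phase. As to the height, the blind forecast of 34.0 kcal/mol for the barrier in electronic energy above the complex of the two partners at B3LYP-D3(BJ)/def2-SVP in the gas phase came out 36.2 kcal/mol too low.

How do the bonds stand against one another at the top? O1-H1 and H1-O3 are about equally far along at the transition state. Looking across to the hydrogen on its way to carbon, at the transition state, O1-H1 is further along than H9-C2. For the place of the top among the bond changes, the blind forecast that the transition state would be central does not hold: judged by how far the bond changes have come, the transition state is late.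

Do the bonds change all at once or one after the other? The two bonds around H1 come up for inspection here, and along the path O1-H1 and H1-O3 change together. O1-H1 is half changed at 31% of the stretch of the path in which the bonds change. Turning to the carbon-carbon bond, C5-C8 is half changed at 53% of that stretch. In the computed path, along the path C5-C8 lags behind O1-H1. On the carbon side of the ring, along the path H1-O3 changes before C9-H9. The blind forecast that the path would run in two stages does not hold: along the path the bonds change in one stage. Regarding the two hydrogens, the forecast that O1-H1 would change before H9-C2 along the path has the numbers leaning its way: they put O1-H1 ahead, though not by enough on every measure for a firm call.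

The last point to read lies at the close of the stretch, with the same five bonds in view.

98% into the stretch of the path in which the bonds change, the electronic energy at B3LYP-D3(BJ)/def2-SVP in the gas phase stands at 39.4 kcal/mol above the complex of the two partners; H9-C2 is 1.11 Å long (bond order 0.87), H1-O3 is 0.97 Å long (0.78), C9-H9 is 1.74 Å long (0.07), C5-C8 is 2.36 Å long (0.05), O1-H1 is 1.69 Å long (0.09). The point at 98% of that stretch is not the path's end: its energy stands 29.8 kcal/mol above the minimum at the product end of the path. The calculation gives a reaction energy of 9.6 kcal/mol in electronic energy between the minima at the two ends of the path at B3LYP-D3(BJ)/def2-SVP in the gas phase.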